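The first partner, `[H]/[N:10]=[C:8](N)/[C:4](N)=[NH+:9]\[CH2-:5]`, carries a methylene end, C5, with a formal negative charge, bonded to the positively charged N9. N9 is drawn with a double bond to C4, which bears an amino group. C4 is joined to C8, which bears an amino group of its own and is drawn with a double bond to the imine nitrogen N10. The second partner, `O[CH3:2]`, is methanol: its carbon C2 holds the hydroxyl group and the hydrogen H2.

In the product, `N[C:8]([NH2:10])=[C:4](N)[NH:9][CH2:5][CH2:2]O`, C5 is joined to C2, and the former H2 stands on N10. Two bonds form, C2-C5 and N10-H2, and one breaks, C2-H2. As drawn, C5-N9 keeps its single line on both sides, C8-N10 and C4-N9 drop to single bonds, and C4-C8 rises to a double bond. The whole change reads `[H]/[N:10]=[C:8](N)/[C:4](N)=[NH+:9]\[CH2-:5].O[CH3:2]>>N[C:8]([NH2:10])=[C:4](N)[NH:9][CH2:5][CH2:2]O`. The reacting atoms C2, H2, N10, C8, C4, N9 and C5 close a ring of seven atoms at the transition state.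

Three questions are open. How does the hydrogen pass from carbon to nitrogen: does its old bond give way as the new one grows? Where on the path does the transition state lie? How high is the barrier?

Two conventions are needed for the walk along the path. For all that concerns the bonds, bond orders are Wiberg bond orders in the IAO basis. For the energies, the level is B3LYP-D3(BJ)/def2-SVP in the gas phase and the energies are given in electronic energy, unless something else is named; a barrier is counted from the complex of the two partners.

The place to begin is the reactant end of the stretch, with an eye on how closely H2 stands to N10 and how wide the gap between the two carbons is. In the calculation, 2% into the stretch of the path in which the bonds change, the electronic energy at B3LYP-D3(BJ)/def2-SVP in the gas phase stands at 16.0 kcal/mol above the complex of the two partners; C2-C5 is 2.77 Å long (bond order 0.01), N10-H2 is 1.87 Å long (0.08), C2-H2 is 1.10 Å long (0.86).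

What to look at next is the hydrogen, which sits between two atoms that both have a claim on it. On the question of its two bonds, along the path C2-H2 and N10-H2 change together.

Where is the top of the path? The computed profile answers that the transition state lies at 41% of the stretch of the path in which the bonds change.

How high is that top? The saddle point stands for a barrier of 37.6 kcal/mol in electronic energy above the complex of the two partners at B3LYP-D3(BJ)/def2-SVP in the gas phase. A single-point energy on the same geometry gives a barrier of 39.2 kcal/mol in electronic energy above the complex of the two partners at ωB97M-V/def2-TZVP//B3LYP-D3(BJ)/def2-SVP in the gas phase.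

Beyond the top, the thing to inspect is on which side the hydrogen now sits, and what distance still separates C2 from C5. On the product side of the saddle point, 49% into the stretch of the path in which the bonds change, the electronic energy at B3LYP-D3(BJ)/def2-SVP in the gas phase stands at 32.3 kcal/mol above the complex of the two partners; C2-C5 is 2.38 Å long (bond order 0.44), N10-H2 is 1.05 Å long (0.73), C2-H2 is 1.69 Å long (0.16).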